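Start with the drawing and with what sits at the reacting atoms: `[CH3:4][OH:3].C/[N:1]=[CH:6]/c1ccc(F)cc1>>[CH2:4]=[O:3].C[NH:1][CH2:6]c1ccc(F)cc1`. The step drawn here, read from left to right, is an uncatalysed transfer of two hydrogens from an alcohol to an imine.

The alcohol is methanol, `[CH3:4][OH:3]`: C4 carries three hydrogens, one of them named H4, and O3 carries H3. C4 and O3 are bonded to each other, and that is the whole molecule. The imine is `C/[N:1]=[CH:6]/c1ccc(F)cc1`. Its N1 carries a methyl group. Its C6 carries one hydrogen and a phenyl ring, joined directly, with a fluorine on the ring carbon para to that junction. The double bond C6-N1 therefore has a methyl group at its nitrogen end and the ring at its carbon end. Every species is drawn neutral, with no formal charge anywhere.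

Two hydrogens change hands, and they start on different atoms of methanol and end on different atoms of the imine. H4 goes from carbon to carbon: the H4-C4 bond breaks and H4-C6 forms. H3 goes from oxygen to nitrogen: O3-H3 breaks and H3-N1 forms. So two bonds form and two break, and all four of them are bonds to those two hydrogens. The heavy atoms of the two molecules stay apart in the drawing: C4 and O3 never bond to C6 or N1. In the same step C4-O3 rises to a double bond and C6-N1 drops to a single bond.

New on the right are formaldehyde, `[CH2:4]=[O:3]`, where C4 keeps two hydrogens, and the amine `C[NH:1][CH2:6]c1ccc(F)cc1`, where N1 now bears the former H3 and C6 now bears the former H4.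

Geometries from B3LYP-D3(BJ)/def2-SVP; on them electronic energies in the gas phase, barriers from the separated molecules. This step's barrier reads 27.7 kcal/mol at B3LYP/def2-SVP and 21.4 kcal/mol at B3LYP-D3(BJ)/def2-SVP, a move by -6.3 kcal/mol. Eight of ten of the 76 steps of its class computed alike show a move between -7.9 kcal/mol and -5.5 kcal/mol, with a median of -6.5 kcal/mol: this step lies inside that span. What to allow for on a next step of this class computed alike: 1.4 kcal/mol around the barrier at B3LYP/def2-SVP with the class's median added, as in eight of ten or more of these steps. This step's own sum, 21.2 kcal/mol, misses its barrier at B3LYP-D3(BJ)/def2-SVP by 0.2 kcal/mol: within the allowance; with nothing added the two barriers lie 6.3 kcal/mol apart; this step is itself among the 76 steps counted. On the same geometries the more reliable ωB97M-V/def2-TZVP gives this step a barrier of 31.5 kcal/mol.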